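Look at the board with me: `CC(=O)/[CH:8]=[N+:4](\C)[CH2-:7].CO[C:1](C)=[CH2:5]>>CO[C@:1]1(C)[C@@H:8](C(C)=O)[N:4](C)[CH2:7][CH2:5]1`. The forecaster thought first of the acetyl group on C8 and judged that it would drain electron density from the dipole.

As drawn, from left to right, this step is a 1,3-dipolar cycloaddition of an azomethine ylide to an alkene.

Partner A is `[CH2-:7]/[N+:4](C)=[CH:8]/C(C)=O`, which bears N4, C7 and C8, and partner B is `[CH2:5]=[C:1](C)OC`, which bears C1 and C5. What can you read straight off the drawing? Two bonds form, C8-C1 and C7-C5. C1 bears a methoxy group and a methyl group, and C5 is a methylene end. The product, `CO[C@@]1(C)CCN(C)[C@@H]1C(C)=O`, is drawn with a five-membered ring.

Now stand where the forecaster stood, with the structures and nothing else. The forecaster argued that partner A would be a rather electron-poor dipole. The forecaster reasoned that the methoxy group would make C5 strongly nucleophilic and would let C1 bear positive charge. It reasoned that C5 would reach toward C7, the unsubstituted end of the ylide, while C8 would close onto C1 somewhat later. The forecaster also expected C1 to resist bonding, since it would become a quaternary centre. The forecaster therefore expected C8-C1 to stay clearly the longer of the two distances at the transition state.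

How high should the barrier be? The forecaster reasoned that the frontier gap between the partners would be small, and that this would keep the barrier down. And where on the path should the transition state lie? The forecaster pictured one bond partly formed and the other barely begun. It concluded that the transition state would come early.

Now you can turn to the calculation. What kind of path does it trace? Along the path the bonds change in one stage.

What does the optimised saddle point look like? It has C8-C1 at 2.56 Å at the transition state. The forecast of 2.60 Å for C8-C1 came out 0.04 Å too long, which counts as a hit.

And the other new bond? Here the same structure has C7-C5 at 2.20 Å. The forecast of 2.15 Å for C7-C5 came out 0.05 Å too short, which counts as a hit.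

For scale, the final ring has C8-C1 at 1.60 Å at the product end of the path and C7-C5 at 1.54 Å.

Lengths are one measure, and you will want a second. Bond orders are Wiberg bond orders in the IAO basis and charges are IAO charges, at B3LYP-D3(BJ)/def2-SVP. The saddle point has a bond order of 0.21 for C8-C1 at the transition state and a bond order of 0.39 for C7-C5. The alkene bond and the ylide bonds are also on the move, with a bond order of 1.48 for C1-C5 and a bond order of 1.34 for C7-N4. In the drawing N4-C8 drops from a double to a single bond, while C7-N4, though drawn single on both sides, loses its share of the ylide's π bonding.

How far have the new bonds come? C8-C1 has made 23% of its change in bond order, and C7-C5 has made 39% of its change in bond order. On average the two forming bonds stand at 31% of their change in bond order.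

So where does that place the saddle point on the path? The blind forecast that the transition state would be early holds: this is an early transition state.

That leaves the energies. Energies are given in electronic energy at B3LYP-D3(BJ)/def2-TZVP//B3LYP-D3(BJ)/def2-SVP in the gas phase and a barrier is counted from the separated molecules, unless something else is named.

What does the whole step give back? The calculation finds a reaction energy that comes to -39.2 kcal/mol in electronic energy between the separate, relaxed molecules of the two sides at B3LYP-D3(BJ)/def2-TZVP//B3LYP-D3(BJ)/def2-SVP in the gas phase.

And what does it cost to bend both partners into the saddle-point shape, and how much returns once they interact? The 12.1 kcal/mol of electronic energy to distort partner A, the 9.0 kcal/mol of electronic energy to distort partner B and the electronic interaction energy of -17.0 kcal/mol between them add up to the barrier of 4.1 kcal/mol in electronic energy above the separated molecules at B3LYP-D3(BJ)/def2-SVP in the gas phase.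

Now take the climb itself, the quantity you were asked to estimate. The calculation arrives at a barrier that comes to 8.8 kcal/mol in electronic energy above the separated molecules at B3LYP-D3(BJ)/def2-TZVP//B3LYP-D3(BJ)/def2-SVP in the gas phase. The blind forecast of 11.0 kcal/mol for the barrier in electronic energy above the separated molecules at B3LYP-D3(BJ)/def2-TZVP//B3LYP-D3(BJ)/def2-SVP in the gas phase came out 2.2 kcal/mol too high. With the geometries unchanged, a better level, ωB97M-V/def2-TZVP, gives this step a reaction energy of -54.1 kcal/mol. ωB97M-V/def2-TZVP also gives this step a barrier of 9.6 kcal/mol, though there it is not clearly the better level.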